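How much does the barrier of this step differ from one level of theory to another?

Let us begin with what the drawing shows: `[O:7]=[C:5]=[CH2:2].CN(C)[C:1](=O)[NH:3]N>>CN(C)[C:1](=O)[CH2:2][C:5](=[O:7])[NH:3]N`. On the left, C2 is a methylene end, doubly bonded to C5, and C5 also carries a doubly bonded O7. In the other molecule, C1 is a carbonyl carbon with the dimethylamino group on it, and its remaining neighbour is N3. N3 holds one hydrogen and a terminal amino group.

Now read across the arrow. C2-C1 forms, N3-C5 forms and N3-C1 breaks, all in the same step, and C2-C5 drops to a single bond. On the right, the methylene carbon C2 stands between two carbonyl carbons, C1 and C5. N3 keeps its hydrogen and its amino group, and it now sits on C5, which still carries O7.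

The saddle point of this step and the minima on both sides were optimised at B3LYP-D3(BJ)/def2-SVP in the gas phase. At that saddle point, four of the five labelled atoms form a ring, and C5-O7, a bond that changes only in its computed order, lies outside it. The other three levels, B3LYP/def2-SVP, M06-2X/def2-TZVP and ωB97M-V/def2-TZVP, are single points on those geometries.

That leaves some open questions. What does the dispersion term do to the barrier? What does going to M06-2X/def2-TZVP do to it, and what does going to ωB97M-V/def2-TZVP do? And how high is the barrier at each level?

We need a convention for the energies here. Barriers are counted from the separated molecules; unless something else is named they are given in electronic energy, in the gas phase, at B3LYP-D3(BJ)/def2-SVP.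

Take the dispersion term to begin with. In the calculation, at B3LYP-D3(BJ)/def2-SVP, in electronic energy, the D3(BJ) dispersion term lowers the barrier, counted from the separated molecules, by 7.5 kcal/mol.

Now the next level in line. The calculation finds that in electronic energy in the gas phase, the change from B3LYP-D3(BJ)/def2-SVP to M06-2X/def2-TZVP//B3LYP-D3(BJ)/def2-SVP raises the barrier, counted from the separated molecules, by 6.2 kcal/mol.

One level remains. The computed answer is that in electronic energy in the gas phase, the change from B3LYP-D3(BJ)/def2-SVP to ωB97M-V/def2-TZVP//B3LYP-D3(BJ)/def2-SVP raises the barrier, counted from the separated molecules, by 5.5 kcal/mol.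

With the shifts in hand, we can turn to the barriers themselves. Computed level by level, the barrier in electronic energy above the separated molecules in the gas phase, always with the saddle point and the minima on both sides as optimised at B3LYP-D3(BJ)/def2-SVP, comes to 31.2 kcal/mol at B3LYP-D3(BJ)/def2-SVP, 38.7 kcal/mol at B3LYP/def2-SVP, 37.4 kcal/mol at M06-2X/def2-TZVP and 36.7 kcal/mol at ωB97M-V/def2-TZVP.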